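What does this molecule do in this step, and how high is the barrier it has to pass?

Begin with the groups at the reacting atoms in the drawing: `C=C[C:9](=[CH2:1])[C:6](C)(N)[NH2:4]>>C=C[C:9]1([NH2:4])[CH2:1][C:6]1(C)N`. A carbon-carbon bond forms, a carbon-nitrogen bond forms, a carbon-nitrogen bond breaks and a carbon-carbon double bond becomes a single bond: this step and the other members of its class, steps that start from one molecule, taken from two public data sets and computed anew, share this pattern of bonds. Membership goes by the changing bonds and by which of them share an atom, not by what else the molecule bears; the largest member has 10 non-hydrogen atoms.

The reactant is an open-chain diene with no ring. Its inner carbon C9 bears a vinyl group and is joined by a double bond to the methylene end C1. Next to C9 stands C6, a saturated carbon that bears a methyl group, a further amino group and the amino group of N4. Neither C6 nor C9 carries a hydrogen.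

Four bonds change in this step. C6-N4 breaks and C9-N4 forms. C6-C1 forms as a new bond to the methylene end, and C9-C1 drops to a single bond. At the saddle point the reacting atoms C1, C6, N4 and C9 form a ring of four atoms.

The product is a cyclopropane with a ring of three carbons. In it C9 bears the amino group of N4 and the vinyl group, C6 bears the methyl group and the further amino group, and C1 is a methylene carbon between them.

B3LYP-D3(BJ)/def2-SVP, gas phase, for energies, geometries and harmonic frequencies alike; in this class one molecule passes through the saddle point, and both barriers count from the minimum at the reactant end of the path. At absolute zero the vibrations still hold energy, the zero-point energy; its change up to the saddle point corrects the electronic barrier. -3.8 kcal/mol: that is the correction of this step, whose barrier is 70.0 kcal/mol in electronic energy and 66.2 kcal/mol with zero-point energy. In the 180 steps counted for this class the median correction is -2.0 kcal/mol, four in five from -3.8 kcal/mol to -1.2 kcal/mol; this step's correction lies at the lower end of that range. To estimate a further step of this class, take 2.0 kcal/mol off its electronic barrier and expect to be within 1.8 kcal/mol, as for at least four in five counted steps. The rule's answer for this step is 68.0 kcal/mol, the calculated barrier 66.2 kcal/mol; they part by 1.8 kcal/mol: inside the margin.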